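How high is the barrier for this ring? Begin with the drawing and read it before asking for any energy: `CSc1ccc(/C=C2/C(C)=C([CH2:9][C:7](=O)[N:4]3[CH2:1][CH2:8][CH:3]([N:2]4CCCCC4)[CH2:6][CH2:5]3)c3cc(F)ccc32)cc1`.

No bond forms or breaks: this is a piperidine ring leaving its chair. The atoms that move are C5-C6-C3-C8-C1-N4, and N4 is bonded to both C1 and C5, which closes the loop. Geometries and energies were obtained with a neural network potential, OrbMol v2. The substituents sit at opposite ends of the ring. On N4 hangs the carbonyl carbon C7, which makes N4 an amide nitrogen and leads through the methylene C9 to an indene core carrying a fluorine, a methyl group and a benzylidene arm that ends in a methylthio group. On C3 hangs N2, the nitrogen of a second piperidine ring.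

The drawing leaves several things open. Which way does the group on C3 point at the start? The chair is the one in which N2 on C3 is equatorial. What shape does the ring fold into at the far end of this step? The two minima are a chair and a twist-boat. How deep is the puckering along the way? The ring's puckering amplitude is 0.56 Å in the chair, 0.63 Å at the saddle and 0.79 Å in the twist-boat. Does N4 keep its bonds in one plane while the ring folds behind it? The angle sum at N4 is about 360° in the chair, 360° in the transition state and about 355° in the twist-boat. Does the amide unit turn as well? The twist about C7-N4 (zero when flat) is about 10° at the saddle point. The potential mimics ωB97M-V in def2-TZVPD.

Now for the energies. The scale is gas-phase electronic energy, from the first minimum. The answer to the opening question is a climb of 7.2 kcal/mol to the saddle point. The barrier comes from a single initial conformer. End minus start is 0.0 kcal/mol, too little to call one the lower. This is the first leg of a ring inversion; the way on to the other chair was not computed.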